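What happens, bond by bond, in this reaction: `O=c1o[cH:9][cH:6][cH:4][c:7]1F.C[Si](C)(C)[C:8]#[CH:1]>>C[Si](C)(C)[C:8]1=[CH:1][C@H:9]2OC(=O)[C@:7]1(F)[CH:4]=[CH:6]2`?

Two bonds have to be made, C7-C8 and C9-C1, and every other change is a change of bond order, in C4-C6, C7-C4, C6-C9 and C8-C1. The step drawn here, read from left to right, is a Diels-Alder reaction of a 2-pyrone with an alkyne.

Take the pyrone `O=c1o[cH:9][cH:6][cH:4][c:7]1F` atom by atom. It is a six-membered ring of five carbons and one oxygen. The ring oxygen is bonded to C9 on one side and to the carbonyl carbon on the other, and the carbonyl carbon is bonded in turn to C7. C7 carries a fluorine atom and C9 a hydrogen atom; C4 and C6, which stand between them, carry a hydrogen atom each. Written with localised bonds, the ring has double bonds at C7-C4 and C6-C9 and a single bond at C4-C6. C7 and C9 are the two ends of the carbon chain C7, C4, C6, C9.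

The alkyne `[CH:1]#[C:8][Si](C)(C)C` has its triple bond at C8-C1: C8 carries the trimethylsilyl group and C1 carries a hydrogen atom. So the silyl-bearing C8 meets the fluorine-bearing C7, and C1 meets C9, the carbon next to the ring oxygen.

C7-C4 and C6-C9 each drop to a single bond, C4-C6 rises to a double bond, and C8-C1 is left as a double bond.

The product `C[Si](C)(C)[C:8]1=[CH:1][C@@H:9]2[CH:6]=[CH:4][C@@:7]1(F)C(=O)O2` is bridged: a new six-membered ring runs through C7, C8, C1, C9, C6 and C4, and the ester link of carbonyl carbon and ring oxygen spans C7 and C9. C7 now bears fluorine, the carbonyl carbon, C4 and C8; C9 bears hydrogen, the ring oxygen, C6 and C1.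

Geometries from B3LYP-D3(BJ)/def2-SVP; on them electronic energies in the gas phase, barriers from the separated molecules. This step's barrier is 12.7 kcal/mol at B3LYP-D3(BJ)/def2-SVP and 18.1 kcal/mol at B3LYP-D3(BJ)/def2-TZVP: it moves by +5.4 kcal/mol. The 77 steps of its class computed alike show +3.7 kcal/mol in the median for that change, eight of ten between +3.1 kcal/mol and +4.6 kcal/mol: this step lies over the upper end of that span. The barrier at B3LYP-D3(BJ)/def2-SVP with the class's median added came within 0.9 kcal/mol of the barrier at B3LYP-D3(BJ)/def2-TZVP in eight of ten or more of these steps: allow for as much on a next step of the class. This step's own sum, 16.4 kcal/mol, misses its barrier at B3LYP-D3(BJ)/def2-TZVP by 1.7 kcal/mol: more than the allowance; without the median added the miss is 5.4 kcal/mol; this step is one of the 77 steps counted.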